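`CC[C:8](=O)[O:2]/[C:6](C)=[CH:5]\[C:4](C)=[N:7]\C`

Look at N7-C8, the bond to make, and O2-C8, the bond to break, in the step as drawn: `CC[C:8](=O)[O:2]/[C:6](C)=[CH:5]\[C:4](C)=[N:7]\C>>CC[C:8](=O)[N:7](C)/[C:4](C)=[CH:5]\[C:6](C)=[O:2]`. As drawn, from left to right, this step is a 1,5-shift of an acyl group from oxygen to nitrogen.

What do you have on the left? An open-chain enol ester that also carries an imine. C8 is the carbonyl carbon of a propanoyl group, with its carbonyl oxygen and an ethyl group, and its third partner is O2. O2 is joined to C6, which bears a methyl group and a double bond to C5. C5 holds one hydrogen and a single bond to C4. C4 bears a methyl group and a double bond to N7, and N7 has a methyl group of its own.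

And what changes along that chain? N7-C8 is the new bond, and O2-C8 is gone. N7-C4 drops to a single bond, C4-C5 rises to a double bond, C5-C6 drops to a single bond, and C6-O2 rises to a double bond.

What stands on the right, then? An amide and a ketone in one molecule. N7 is now the amide nitrogen, bonded to C8, its methyl group and the alkene carbon C4. O2 is the ketone oxygen on C6, and it has C6 as its only partner.

Reaction energies are differences between the reactant and the product, each at its lowest located minimum; both levels are run on one set of geometries, from B3LYP-D3(BJ)/def2-SVP; the energies are electronic, in the gas phase. At B3LYP/def2-SVP this step's reaction energy is -10.2 kcal/mol; at B3LYP-D3(BJ)/def2-SVP it is -10.6 kcal/mol; the shift is -0.4 kcal/mol. For this class (156 counted steps), the shift has a median of -2.9 kcal/mol, eight of ten from -5.6 kcal/mol to -1.0 kcal/mol; this step, one of those counted, lies over that span. As to a further step of the class, take 2.9 kcal/mol off its reaction energy at B3LYP/def2-SVP to estimate the one at B3LYP-D3(BJ)/def2-SVP, usually to within 2.7 kcal/mol (how far the span above reaches from its median); what the margin covers is the shift's spread among the counted steps, not the error of either level. Applied to this step, the rule turns -10.2 kcal/mol into -13.1 kcal/mol (less 2.9 kcal/mol); at B3LYP-D3(BJ)/def2-SVP the calculation gives -10.6 kcal/mol; 2.5 kcal/mol apart, inside the margin; a step beyond the span's end nearer the median can still lie inside the margin, which is the span's longer side.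

How often such an estimate holds was counted on some computed cases of the class; for further cases it may hold less often.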